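`C/[N:4]=[C:7](\C)[O:2][c:5]1ccccc1C=O`

The reactant carries a methyl group on N4 and another on C7. C7 is double-bonded to N4 and single-bonded to O2, and O2 links C7 to C5, a carbon of a benzene ring. The ring carbon next to C5 bears a formyl group, and that group stands unchanged on both sides of the drawing. As drawn, the reaction is `C/[N:4]=[C:7](\C)[O:2][c:5]1ccccc1C=O>>C[N:4]([C:7](C)=[O:2])[c:5]1ccccc1C=O`. As drawn, from left to right, this step is a Chapman rearrangement.

The drawing requires that C5-O2 breaks and C5-N4 forms, so the benzene ring moves from oxygen to nitrogen. In the same step, O2-C7 rises to a double bond and C7-N4 drops to a single bond, which leaves an acetyl group on N4. How high is the saddle point of this step? And is that height one number, or does it move with the kind of energy and with the level of theory?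

What follows is electronic energy at ωB97M-V/def2-TZVP on geometries from B3LYP-D3(BJ)/def2-SVP in the gas phase wherever nothing else is named, with each barrier counted from the reactant at its lowest located minimum. For this saddle point, the calculation finds a 32.2 kcal/mol barrier in electronic energy above the reactant at its lowest located minimum at ωB97M-V/def2-TZVP//B3LYP-D3(BJ)/def2-SVP in the gas phase.

The kinds of energy can now be taken in turn. Next comes a 31.1 kcal/mol barrier in electronic energy with zero-point energy above the reactant at its lowest located minimum at ωB97M-V/def2-TZVP//B3LYP-D3(BJ)/def2-SVP in the gas phase. Seen from the geometry's side, going from electronic energy to electronic energy with zero-point energy at B3LYP-D3(BJ)/def2-SVP in the gas phase lowers the barrier, counted from the reactant at its lowest located minimum, by 1.1 kcal/mol. The enthalpy of activation is the enthalpy difference between the saddle point and the reactant, with vibrational, rotational and translational heat terms included at a given temperature. For this step, the computed value is a 30.8 kcal/mol barrier in enthalpy above the reactant at its lowest located minimum at ωB97M-V/def2-TZVP//B3LYP-D3(BJ)/def2-SVP in the gas phase. The matching comparison is that going from electronic energy to enthalpy at B3LYP-D3(BJ)/def2-SVP in the gas phase lowers the barrier, counted from the reactant at its lowest located minimum, by 1.4 kcal/mol.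

The free energy of activation stands at a 31.6 kcal/mol barrier in free energy (harmonic, 1 atm) above the reactant at its lowest located minimum at ωB97M-V/def2-TZVP//B3LYP-D3(BJ)/def2-SVP in the gas phase. In the same comparison, going from electronic energy to free energy (harmonic, 1 atm) at B3LYP-D3(BJ)/def2-SVP in the gas phase moves the barrier, counted from the reactant at its lowest located minimum, by 0.6 kcal/mol, which counts as about the same. A separate treatment of the low modes gives a 31.5 kcal/mol barrier in free energy (low modes after Grimme, 1 atm) above the reactant at its lowest located minimum at ωB97M-V/def2-TZVP//B3LYP-D3(BJ)/def2-SVP in the gas phase. The standard state is the last thing to vary, and with it changed the saddle point stands at a 31.6 kcal/mol barrier in free energy (harmonic, 1 M) above the reactant at its lowest located minimum at ωB97M-V/def2-TZVP//B3LYP-D3(BJ)/def2-SVP in the gas phase. The low-mode variant on this standard state shows a 31.5 kcal/mol barrier in free energy (low modes after Grimme, 1 M) above the reactant at its lowest located minimum at ωB97M-V/def2-TZVP//B3LYP-D3(BJ)/def2-SVP in the gas phase.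

Now the geometries stay as they are, and the level of theory changes. The barrier in electronic energy above the reactant at its lowest located minimum in the gas phase, always with the saddle point and the minima on both sides as optimised at B3LYP-D3(BJ)/def2-SVP, comes to 31.9 kcal/mol at B3LYP-D3(BJ)/def2-SVP, 33.8 kcal/mol at M06-2X/6-311+G(d,p), 34.7 kcal/mol at M06-2X/6-31G(d), 28.9 kcal/mol at PBE0-D3(BJ)/def2-SVP and 32.2 kcal/mol at ωB97M-V/def2-TZVP. Set beside the level that produced the geometries, going from B3LYP-D3(BJ)/def2-SVP to M06-2X/6-311+G(d,p)//B3LYP-D3(BJ)/def2-SVP, in electronic energy in the gas phase, raises the barrier, counted from the reactant at its lowest located minimum, by 1.9 kcal/mol. For the second of these comparisons, going from B3LYP-D3(BJ)/def2-SVP to M06-2X/6-31G(d)//B3LYP-D3(BJ)/def2-SVP, in electronic energy in the gas phase, raises the barrier, counted from the reactant at its lowest located minimum, by 2.8 kcal/mol. Lastly, going from B3LYP-D3(BJ)/def2-SVP to PBE0-D3(BJ)/def2-SVP//B3LYP-D3(BJ)/def2-SVP, in electronic energy in the gas phase, lowers the barrier, counted from the reactant at its lowest located minimum, by 3.0 kcal/mol.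

Where does the step lead? The step has a reaction energy in electronic energy between the minima at the two ends of the path at B3LYP-D3(BJ)/def2-SVP in the gas phase that comes to -17.3 kcal/mol. The calculation ends on a reaction energy in electronic energy between the minima at the two ends of the path at ωB97M-V/def2-TZVP//B3LYP-D3(BJ)/def2-SVP in the gas phase that comes to -16.7 kcal/mol.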